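In `CC(C)/[CH:3]=[S+:8]/[O-:9].CS/[CH:4]=[CH:2]/C>>CS[C@@H:4]1[O:9][S:8][C@@H:3](C(C)C)[C@H:2]1C` I have to make two bonds, C3-C2 and O9-C4. C2-C4 drops to a single bond. C3-S8 drops to a single bond as well. The ring that closes holds five atoms: C3, S8, O9, C4 and C2.

Now the one change. One partner is `C/[CH:2]=[CH:4]/SC`, with the methylthio group on C4. The other partner is `C/[CH:2]=[CH:4]/C`, with a methyl group on C4. The other reactant, `CC(C)/[CH:3]=[S+:8]/[O-:9]`, stays the same in both members. C4 gains a bond, O9-C4. The varied group sits directly on a reacting atom, then.

I have three questions. What does this change do to the barrier? What happens to the new bond at C4? What happens to the new bond at C2, the neighbour of C4?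

I fix my energy convention now: unless something else is named, barriers are counted from the separated molecules and given in electronic energy, in the gas phase, at ωB97M-V/def2-TZVP//B3LYP-D3(BJ)/def2-SVP. Where a member can go endo or exo, its endo transition state is the one taken; the exo paths are not compared here. Endo and exo go by the alkene's methyl group here, and not by the group that is varied. For the swap on C4, going from the methyl member to the methylthio member lowers the barrier in electronic energy above the separated molecules at ωB97M-V/def2-TZVP//B3LYP-D3(BJ)/def2-SVP in the gas phase by 4.7 kcal/mol, from 19.7 kcal/mol to 15.0 kcal/mol.

I go to the two transition states. The group stands on C4. I take O9-C4. In the optimised structures, O9-C4 at the transition state of the methylthio member, 2.40 Å, is longer than that bond at the transition state of the methyl member, 2.23 Å. Distance is one measure. Bond order is another. Bond orders are Wiberg bond orders in the IAO basis, at B3LYP-D3(BJ)/def2-SVP. For this bond, the share of its change in bond order that O9-C4 has made at the transition state of the methyl member, 30%, is larger than that at the transition state of the methylthio member, 24%.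

Now I move to C3-C2, at the carbon next to C4. Here C3-C2 at the transition state of the methylthio member, 2.05 Å, is shorter than that bond at the transition state of the methyl member, 2.21 Å. In bond order, the share of its change in bond order that C3-C2 has made at the transition state of the methylthio member, 50%, is larger than that at the transition state of the methyl member, 39%.

I set the two new bonds of the methylthio member side by side. At the transition state of the methylthio member, C3-C2 is further along than O9-C4.

Where on the path do the two saddle points stand? The transition state is early in both members.

Where does the step end? In the calculation, the reaction energy in electronic energy between the separate, relaxed molecules of the two sides at ωB97M-V/def2-TZVP//B3LYP-D3(BJ)/def2-SVP in the gas phase for the methyl member, -35.7 kcal/mol, and that for the methylthio member, -36.6 kcal/mol, are about the same.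

And the C3-C2 distance at the transition state, beside the barrier?

In this pair the lower barrier in electronic energy above the separated molecules at ωB97M-V/def2-TZVP//B3LYP-D3(BJ)/def2-SVP in the gas phase goes with the shorter C3-C2 distance at the transition state.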